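Let us begin with what sits on the reacting atoms, and write the step on the board as `C/[CH:6]=[CH:1]/[CH:9]=[O:7].C/[CH:2]=[CH:5]/c1ccco1>>C[C@@H:6]1[CH:1]=[CH:9][O:7][C@@H:2](C)[C@@H:5]1c1ccco1`. In the first partner, C6 carries a methyl group and is double-bonded to C1. C1 is joined to C9, and C9 is double-bonded to O7, the carbonyl oxygen. In the second partner, C2 carries a methyl group, C5 carries the furan ring, and C2 and C5 are double-bonded to each other. We see two bonds form, C6-C5 and O7-C2, and the product as drawn holds a six-membered ring with one oxygen in it. Around that ring, C1-C9 rises to a double bond, while C6-C1 drops to a single bond, C9-O7 drops to a single bond, and C5-C2 drops to a single bond.

As drawn, from left to right, this step is a hetero-Diels-Alder reaction of a heterodiene with an alkene.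

What would we expect from these structures alone? The forecaster reasoned that the furan ring would make C5 the nucleophilic end of its alkene, but was probably mistaken, as the electron-rich furan should give that role to the far carbon, C2. It expected C6 to be the electrophilic site and O7 to be the poorer partner. The forecaster concluded that C6-C5 should change ahead of O7-C2. The path should still run in a single stage, with no intermediate on the way. The forecaster thought that the furan ring would lower the barrier, and it argued that neutral partners with no catalyst would still pay for the climb. The forecaster judged that the transition state would be central.

Now we walk along the path. Unless something else is named, barriers are counted from the complex of the two partners and given in electronic energy, in the gas phase, at B3LYP-D3(BJ)/def2-SVP. The bond orders are of Wiberg's kind, in the IAO basis.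

The two distances for us to watch are C6-C5 and O7-C2. 1% of the way along the stretch of the path in which the bonds change, the electronic energy at B3LYP-D3(BJ)/def2-SVP in the gas phase lies 9.9 kcal/mol above the complex of the two partners; C6-C5 measures 2.64 Å (bond order 0.05), O7-C2 measures 2.46 Å (0.05).

Where does the transition state lie? The transition state lies at 52% of the stretch of the path in which the bonds change. On the position of that saddle point, the blind forecast that the transition state would be central holds: judged by how far the bond changes have come at the transition state, 43% on average (under 40% early, over 60% late), the transition state is central; the per cent of the stretch says where it lies on the way, which is another measure.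

How high is it? The calculation gives a barrier of 27.4 kcal/mol above the complex of the two partners, in electronic energy at ωB97M-V/def2-TZVP//B3LYP-D3(BJ)/def2-SVP in the gas phase. Along the path itself we have a barrier of 23.9 kcal/mol above the complex of the two partners, in electronic energy at B3LYP-D3(BJ)/def2-SVP in the gas phase. The blind forecast of 24.0 kcal/mol for the barrier in electronic energy above the complex of the two partners at B3LYP-D3(BJ)/def2-SVP in the gas phase lies 0.1 kcal/mol over the calculated value and counts as a hit.

Do C6-C5 and O7-C2 change one after the other, or do they move as a pair? The blind forecast that C6-C5 would change before O7-C2 along the path does not hold: along the path C6-C5 and O7-C2 change together. C6-C5 has made half of its change by 57% of the stretch of the path in which the bonds change, and O7-C2 has made half of its change by 57% of that stretch. Looking at the saddle point once more, at the transition state, C6-C5 and O7-C2 are about equally far along. The blind forecast that the path would run in one stage holds: along the path the bonds change in one stage.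

Then we return to C6-C5 and O7-C2. 96% of the way along the stretch of the path in which the bonds change, the electronic energy at B3LYP-D3(BJ)/def2-SVP in the gas phase lies 3.7 kcal/mol below the complex of the two partners; C6-C5 measures 1.66 Å (bond order 0.90), O7-C2 measures 1.55 Å (0.86).

The point at 96% of that stretch is not the path's end: its energy stands 12.0 kcal/mol above the minimum at the product end of the path. The step has a reaction energy that comes to -15.7 kcal/mol between the minima at the two ends of the path, in electronic energy at B3LYP-D3(BJ)/def2-SVP in the gas phase.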